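Start with what the drawing shows: `CC[CH:8]=[N+:2]=[N-:5].C1CC1[C:1]#[CH:6]>>CC[C@@H:8]1[N:2]=[N:5][CH:6]=[C:1]1C1CC1`. An ethyl group and a hydrogen sit on C8, a cyclopropyl group sits on C1, C6 carries only a hydrogen, and N5 carries no group at all. The step drawn here, read from left to right, is a 1,3-dipolar cycloaddition of a diazo compound to an alkyne. Partner A is `CC[CH:8]=[N+:2]=[N-:5]`, which bears N2, N5 and C8, and partner B is `[CH:6]#[C:1]C1CC1`, which bears C1 and C6.

Which bonds have to change? Two bonds form, C8-C1 and N5-C6, and they close a ring of five atoms. As drawn, C8-N2 drops to a single bond and C1-C6 drops to a double bond.

What might the groups do to this? The forecaster reasoned that the ethyl group on C8 and the cyclopropyl group on C1 would disfavor tight formation of C8-C1 at the transition state. It expected N5-C6 to be the shorter forming bond there and slightly further along. The forecaster thought that the cyclopropyl group on C1 would put the barrier somewhat above that of an unsubstituted alkyne.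

These are expectations from a drawing, and what has to be known now is the length of each forming bond at the transition state. The optimised structure has 2.26 Å for C8-C1 and 2.33 Å for N5-C6 at the transition state. The guess that N5-C6 would be the shorter forming bond did not hold. The forecast of 2.42 Å for C8-C1 turned out 0.16 Å too long. On the other forming bond, the forecast of 2.26 Å for N5-C6 turned out 0.07 Å too short, which counts as a hit. How do these distances compare with the finished bonds? The path ends with a C8-C1 distance of 1.50 Å at the product end of the path and an N5-C6 distance of 1.42 Å.

A second measure is needed beside the lengths. Charges are IAO charges and bond orders are Wiberg bond orders in the IAO basis, at B3LYP-D3(BJ)/def2-SVP. What do the forming bonds look like by that measure? The bond order of C8-C1 at the transition state, 0.29, and that of N5-C6, 0.26, are about the same. What share of the change has each made? C8-C1 has made 29% of its change in bond order at the transition state, and N5-C6 has made 23% of its change in bond order. The blind forecast that N5-C6 would be further along than C8-C1 at the transition state has the numbers leaning against it: they put C8-C1 ahead, though not by enough on every measure for a firm call. Where does that leave the saddle point between reactant and product? On average the two forming bonds stand at 26% of their change in bond order at the transition state, and this is an early transition state. How many stages does the path have? The path runs in one stage.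

Which partner gives electrons on the way up? Partner A has given up 0.10 e of charge at the transition state, and partner B has taken up 0.10 e of charge at the transition state. The frontier orbitals deserve a check as well. The gap from the HOMO of partner B to the LUMO of partner A at B3LYP-D3(BJ)/def2-SVP, 5.6 eV, is smaller than the gap from the HOMO of partner A to the LUMO of partner B at B3LYP-D3(BJ)/def2-SVP, 6.6 eV.

Only now can the height be asked about. How high is the barrier? What follows is electronic energy at ωB97M-V/def2-TZVP on geometries from B3LYP-D3(BJ)/def2-SVP in the gas phase, with each barrier counted from the complex of the two partners, wherever nothing else is named. The calculation arrives at an 18.3 kcal/mol barrier above the complex of the two partners, in electronic energy at ωB97M-V/def2-TZVP//B3LYP-D3(BJ)/def2-SVP in the gas phase. The blind forecast of 12.5 kcal/mol for the barrier in electronic energy above the complex of the two partners at ωB97M-V/def2-TZVP//B3LYP-D3(BJ)/def2-SVP in the gas phase turned out 5.8 kcal/mol too low. Where does the step end? The calculation gives a -55.5 kcal/mol reaction energy between the minima at the two ends of the path, in electronic energy at ωB97M-V/def2-TZVP//B3LYP-D3(BJ)/def2-SVP in the gas phase.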